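Two bonds have to be broken and one made in this step, `C[O:7][C@H:3](CCO)[CH3:5]>>C[O+:7]=[C-:3]CCO.[CH4:5]`: C3-H3 and C3-C5 break, and C5-H3 forms. The steps of its class are taken from two public data sets and computed anew: those in which the same pattern of bonds between the same elements forms, breaks and changes in order. The reactant, `C[O:7][C@@H:3]([CH3:5])CCO`, is an open-chain ether that is also a primary alcohol. Its reacting centre is C3, a stereocentre that carries four different groups: the hydrogen H3, the methyl carbon C5, the oxygen O7 of the methoxy group, and a chain of two methylene groups that ends in a hydroxyl group. O7 is the one heteroatom joined to C3, and the hydroxyl group sits on the second carbon of the chain, counted from C3. Beside C3, O7 bears an unlabelled methyl group, which stays on O7 on both sides of the arrow. One molecule gives two, and both products are neutral overall. H3 and C5 both part from C3 and end up joined to each other, as `[CH4:5]`, methane: C5 holds three hydrogens and C3 in the reactant, and four hydrogens in the product. In the other product, `C[O+:7]=[C-:3]CCO`, O7-C3 rises to a double bond; O7 bears a formal positive charge, C3 bears a formal negative charge, and the two neighbours of C3 are O7 and the first carbon of the chain. The stereocentre at C3 is gone. The chain and its hydroxyl group are the same on both sides. At the saddle point C3, H3 and C5 form a three-membered ring, with O7-C3 outside it. Barriers from the minimum at the reactant end of the path, in electronic energy, in the gas phase, on geometries optimised at B3LYP-D3(BJ)/def2-SVP. The barrier of this step: 84.1 kcal/mol at B3LYP/def2-SVP; 84.4 kcal/mol at B3LYP-D3(BJ)/def2-SVP; the move, +0.3 kcal/mol. In its class, 223 steps computed alike, the same change comes to -0.3 kcal/mol in the median and to between -0.6 kcal/mol and +0.2 kcal/mol in eight of ten: this step lies over the upper end of that span. The class's median move, -0.3 kcal/mol, is small: what counts on a next step of this class computed alike is the allowance: the barrier at B3LYP/def2-SVP with the median added came within 0.5 kcal/mol of the barrier at B3LYP-D3(BJ)/def2-SVP in eight of ten or more of these steps. On this step itself 84.1 kcal/mol with the median added gives 83.8 kcal/mol, 0.6 kcal/mol from the 84.4 kcal/mol at B3LYP-D3(BJ)/def2-SVP: outside that allowance; without the median added the miss is 0.3 kcal/mol; this step is one of the 223 steps counted.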